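`C[C:1]#[N+:7][C-:4](c1ccoc1)[CH:5]=[CH2:9]`

Two ring closures differ in one group, the one on C4: the 3-furyl member is drawn as `C[C:1]#[N+:7][C-:4](c1ccoc1)[CH:5]=[CH2:9]>>C[C:1]1=[N:7][C:4](c2ccoc2)=[CH:5][CH2:9]1`, the methoxy member as `CO[C-:4]([CH:5]=[CH2:9])[N+:7]#[C:1]C>>CO[C:4]1=[CH:5][CH2:9][C:1](C)=[N:7]1`. In both reactants C1 carries a methyl group and is joined to N7, N7 is joined to C4, and C4 is joined to C5, which is bonded in turn to the methylene carbon C9. N7 bears the formal positive charge and C4 the formal negative one. In the ring closure C1-C9 forms, C1-N7 drops from a triple to a double bond, C4-C5 rises to a double bond and C5-C9 drops to a single bond. Each product holds a five-membered ring. The varied group stands directly on C4, two bonds from C1 and two bonds from C9, the atoms that the new bond joins. What does replacing the methoxy group by the 3-furyl group do to the barrier? And what differs between the two transition states?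

For the energies, barriers are counted from the reactant at its lowest located minimum; unless something else is named they are given in electronic energy, in the gas phase, at ωB97M-V/def2-TZVP//B3LYP-D3(BJ)/def2-SVP. In the calculation, from the methoxy member to the 3-furyl member the barrier in electronic energy above the reactant at its lowest located minimum at ωB97M-V/def2-TZVP//B3LYP-D3(BJ)/def2-SVP in the gas phase goes up by 1.4 kcal/mol, from 7.8 kcal/mol to 9.2 kcal/mol. The optimised geometries carry energies of their own, and there the barrier in electronic energy above the reactant at its lowest located minimum at B3LYP-D3(BJ)/def2-SVP in the gas phase for the 3-furyl member, 11.8 kcal/mol, is higher than that for the methoxy member, 10.1 kcal/mol. Across the whole step, as computed, the reaction energy in electronic energy between the separate, relaxed molecules of the two sides at ωB97M-V/def2-TZVP//B3LYP-D3(BJ)/def2-SVP in the gas phase for the methoxy member, -54.4 kcal/mol, is lower than that for the 3-furyl member, -53.1 kcal/mol.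

Now the transition states. The charges are IAO charges and the bond orders are of Wiberg's kind, in the IAO basis, at B3LYP-D3(BJ)/def2-SVP. Where on the path do the two saddle points stand? The transition state is early in both members. What charge sits on the two atoms that the new bond joins? Starting at the methylene end, the charge on C9 at the transition state of the 3-furyl member, -0.32 e, is more negative than that at the transition state of the methoxy member, -0.29 e. At the carbon that carries the methyl group, the charge on C1 at the transition state of the 3-furyl member, 0.06 e, is more positive than that at the transition state of the methoxy member, 0.01 e. Does the charge on C1 go along with the barrier in this pair?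

In this pair the lower barrier in electronic energy above the reactant at its lowest located minimum at ωB97M-V/def2-TZVP//B3LYP-D3(BJ)/def2-SVP in the gas phase goes with the less positive charge on C1 at the transition state.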